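Trace the step `c1cc([C:8]#[N+:7][S-:5])ccc1C1CC1.C[CH:9]=[CH2:6]>>C[C@@H:9]1[C:8](c2ccc(C3CC3)cc2)=[N:7][S:5][CH2:6]1` from the reactant end of its path to the product end, and state where the transition state lies and how high the barrier is.

The reactant end holds two partners with no bond between them. The nitrile sulfide `c1cc([C:8]#[N+:7][S-:5])ccc1C1CC1` contains a chain of three atoms: C8, N7 and S5. C8 carries a benzene ring, and the para position of that ring bears a cyclopropyl group. C8 is joined to N7 by a triple bond, N7 carries the positive formal charge and S5 carries the negative one. The alkene `C[CH:9]=[CH2:6]` has its double bond between C9, which bears a methyl group, and C6, a methylene end.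

Now read the drawn product `C[C@@H:9]1[C:8](c2ccc(C3CC3)cc2)=[N:7][S:5][CH2:6]1` against these two structures. It holds a five-membered ring and carries no formal charges. Its ring runs from C9 to C8, on to N7, S5 and C6, and back to C9. Two bonds form: C8-C9 and S5-C6. The bond C9-C6 drops to a single bond. C8-N7 is drawn triple on the left and double on the right. The benzene ring stays on C8, the methyl group stays on C9, and the cyclopropyl group is drawn alike on both sides.

The step drawn here, read from left to right, is a 1,3-dipolar cycloaddition of a nitrile sulfide to an alkene.

Numbers are needed from here on. Energies are given in electronic energy at B3LYP-D3(BJ)/def2-SVP in the gas phase, unless something else is named, and a barrier is counted from the complex of the two partners. Also, bond orders are Wiberg bond orders in the IAO basis.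

How do C8-C9 and S5-C6 stand on the climb? 24% into the stretch of the path in which the bonds change, the electronic energy at B3LYP-D3(BJ)/def2-SVP in the gas phase stands at 12.2 kcal/mol above the complex of the two partners; C8-C9 is 2.46 Å long (bond order 0.14), S5-C6 is 2.82 Å long (0.15).

Where does the transition state lie? The transition state comes at 38% of the stretch of the path in which the bonds change. Judged by how far the bond changes have come, the transition state is early. The path runs in one stage.

How high is the barrier? The climb comes out as a 13.8 kcal/mol barrier in electronic energy above the complex of the two partners at B3LYP-D3(BJ)/def2-SVP in the gas phase. Beside it stands a 16.4 kcal/mol barrier in electronic energy above the complex of the two partners at ωB97M-V/def2-TZVP//B3LYP-D3(BJ)/def2-SVP in the gas phase.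

How do C8-C9 and S5-C6 stand on the product side of the saddle point? 96% into the stretch of the path in which the bonds change, the electronic energy at B3LYP-D3(BJ)/def2-SVP in the gas phase stands at 23.0 kcal/mol below the complex of the two partners; C8-C9 is 1.60 Å long (bond order 0.94), S5-C6 is 2.14 Å long (0.88).

The point at 96% of that stretch is not the path's end: its energy stands 13.0 kcal/mol above the minimum at the product end of the path. The calculation gives a reaction energy of -36.0 kcal/mol in electronic energy between the minima at the two ends of the path at B3LYP-D3(BJ)/def2-SVP in the gas phase. With the geometries unchanged, a better level, ωB97M-V/def2-TZVP, gives this step a reaction energy of -45.5 kcal/mol.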